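How far does the barrier of the step `O=[N+]([O-])c1cccc(-c2cccc(-[c:1]3[o:7][c:6](=O)[s:4][n:9]3)c2)c1>>O=[C:6]=[O:7].O=[N+]([O-])c1cccc(-c2cccc([C:1]#[N+:9][S-:4])c2)c1` differ from level to level of theory?

The reactant holds a five-membered ring. Its carbon C1 carries the aryl substituent, a benzene ring joined at its meta position to a second benzene ring that bears a nitro group, and C1 has O7 and N9 as its neighbours in the ring. The other ring carbon, C6, carries an exocyclic carbonyl oxygen and stands between O7 and S4. In the step, C1-O7 breaks and S4-C6 breaks. C6-O7 rises to a double bond in the small product, and C1-N9 is drawn as a triple bond in the aryl product, with the formal charges on N9 and S4. The step drawn here, read from left to right, is a loss of carbon dioxide from a 1,3,4-oxathiazol-2-one to a nitrile sulfide.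

The saddle point and the minima on both sides were optimised at B3LYP-D3(BJ)/def2-SVP, and every other level is a single point on those structures. Three questions are open. What does going to each other level do to the barrier? How high is the barrier at each level? And what reaction energy stands at each level between the two sides?

For the answer, unless something else is named, an energy here is an electronic energy at B3LYP-D3(BJ)/def2-SVP in the gas phase, and a barrier is counted from the reactant at its lowest located minimum. The dispersion term comes up for the first question: at B3LYP-D3(BJ)/def2-SVP, in electronic energy, the D3(BJ) dispersion term moves the barrier, counted from the reactant at its lowest located minimum, by 0.2 kcal/mol, which counts as about the same. Two changes of basis set come next. Going from B3LYP-D3(BJ)/def2-SVP to B3LYP-D3(BJ)/6-31G(d)//B3LYP-D3(BJ)/def2-SVP, in electronic energy in the gas phase, moves the barrier, counted from the reactant at its lowest located minimum, by 0.4 kcal/mol, which counts as about the same. Then, going from B3LYP-D3(BJ)/def2-SVP to B3LYP-D3(BJ)/def2-TZVP//B3LYP-D3(BJ)/def2-SVP, in electronic energy in the gas phase, moves the barrier, counted from the reactant at its lowest located minimum, by 0.7 kcal/mol, which counts as about the same. Two further levels remain. Going from B3LYP-D3(BJ)/def2-SVP to M06-2X/6-31G(d)//B3LYP-D3(BJ)/def2-SVP, in electronic energy in the gas phase, raises the barrier, counted from the reactant at its lowest located minimum, by 7.6 kcal/mol. Then, going from B3LYP-D3(BJ)/def2-SVP to ωB97M-V/def2-TZVP//B3LYP-D3(BJ)/def2-SVP, in electronic energy in the gas phase, raises the barrier, counted from the reactant at its lowest located minimum, by 7.6 kcal/mol.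

Now the barriers themselves, in the same order of levels. With the saddle point and the minima on both sides kept as optimised at B3LYP-D3(BJ)/def2-SVP, the barrier in electronic energy above the reactant at its lowest located minimum in the gas phase comes to 34.0 kcal/mol at B3LYP-D3(BJ)/def2-SVP, 34.2 kcal/mol at B3LYP/def2-SVP, 34.4 kcal/mol at B3LYP-D3(BJ)/6-31G(d), 33.3 kcal/mol at B3LYP-D3(BJ)/def2-TZVP, 41.6 kcal/mol at M06-2X/6-31G(d) and 41.6 kcal/mol at ωB97M-V/def2-TZVP.

The third question concerns the two sides of the step, with the products apart from each other. The calculation assigns the step a reaction energy of 15.0 kcal/mol in electronic energy between the separate, relaxed molecules of the two sides at B3LYP-D3(BJ)/def2-SVP in the gas phase. Beside it stands a reaction energy of 10.1 kcal/mol in electronic energy between the separate, relaxed molecules of the two sides at B3LYP/def2-SVP//B3LYP-D3(BJ)/def2-SVP in the gas phase. Next come a reaction energy of 15.6 kcal/mol in electronic energy between the separate, relaxed molecules of the two sides at B3LYP-D3(BJ)/6-31G(d)//B3LYP-D3(BJ)/def2-SVP in the gas phase and a reaction energy of 12.0 kcal/mol in electronic energy between the separate, relaxed molecules of the two sides at B3LYP-D3(BJ)/def2-TZVP//B3LYP-D3(BJ)/def2-SVP in the gas phase. The remaining two levels give a reaction energy of 20.4 kcal/mol in electronic energy between the separate, relaxed molecules of the two sides at M06-2X/6-31G(d)//B3LYP-D3(BJ)/def2-SVP in the gas phase and a reaction energy of 22.3 kcal/mol in electronic energy between the separate, relaxed molecules of the two sides at ωB97M-V/def2-TZVP//B3LYP-D3(BJ)/def2-SVP in the gas phase.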